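`COc1cccc([C:4]2=[CH:6][C@@H:2]3O[C@H:9]2[CH:7]=[CH:8]3)c1`

What sits on the reacting atoms? C4 carries a methoxyphenyl group, with the methoxy group meta to the ring bond, and this is the only carbon substituent on any of them. C6, C7 and C8 each bear one hydrogen. C2 and C9 each bear one hydrogen and share a bridging oxygen atom.

The step as drawn is `COc1cccc([C:4]2=[CH:6][C@@H:2]3O[C@H:9]2[CH:7]=[CH:8]3)c1>>COc1cccc(-[c:4]2[cH:6][cH:2]o[cH:9]2)c1.[CH:8]#[CH:7]`.

How are these atoms linked in the reactant? C2 and C9 are the bridgeheads of a bicyclic skeleton, and three bridges join them: the oxygen atom, the pair C6 and C4 with a double bond between them, and the pair C8 and C7 with a double bond between them. The six carbons form a six-membered ring, and the oxygen spans it, which gives two five-membered rings that share that oxygen.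

Which bonds must go? The product side shows a furan ring, made of the oxygen, C2, C6, C4 and C9, beside acetylene, made of C7 and C8. C2-C8 breaks and C9-C7 breaks, so two bonds break, and no new connection between atoms appears.

What becomes of the bonds that stay? C2-C6 rises to a double bond and C4-C9 rises to a double bond. C6-C4 drops to a single bond, and C7-C8 rises to a triple bond. The methoxyphenyl group stays on C4, and the oxygen stays bonded to C2 and C9 as the ring oxygen of the furan.

Are the two breaking bonds alike as drawn? C9 is bonded to C4, which bears the methoxyphenyl group, and C2 is bonded to C6, which bears a hydrogen, so the two bonds are different.

How high is the barrier to losing acetylene?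

No structure was relaxed in a solvent: each number there rests on single points at the gas-phase geometries and is set against the gas phase; energies are electronic, at B3LYP-D3(BJ)/def2-SVP, the barrier counted from the minimum at the reactant end of the path; 0.5 kcal/mol or less counts as about the same. The calculation gives this step a barrier of 36.9 kcal/mol in the gas phase. The conductor-like model leaves the barrier unchanged to the tenth of a kcal/mol in acetonitrile and leaves it unchanged to the tenth of a kcal/mol in toluene: both count as about the same as in the gas phase. SMD raises the barrier by 1.1 kcal/mol in acetonitrile and raises it by 1.6 kcal/mol in toluene. Between the conductor-like model and SMD the barrier differs most for toluene: by 1.6 kcal/mol, SMD's being the higher.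

By charge is meant the IAO charge. The labelled atoms are the bridgeheads C2 and C9 and the alkene carbons C4, C6, C7 and C8 of the reactant as drawn, and at them C2-C8 and C9-C7 break and C2-C6, C4-C9, C6-C4 and C7-C8 change their order. At the transition state the labelled atoms bear about as much charge, signs aside, as at the reactant end of the path. Of every 100 steps computed alike whose labelled atoms bear about as much charge, signs aside, at the transition state, acetonitrile in the conductor-like model lowers the barrier in 47, leaves it about the same in 35 and raises it in 18: this step is one of the 35 with about the same barrier; in SMD acetonitrile raises this step's barrier.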